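In `CC(=O)N(C)[C@@H]1C[C@H:1]2[CH:4]=[CH:2][C@@H:8]1[N:5]=[N:3]2>>CC(=O)N(C)[C@@H]1C[CH:1]=[CH:4][CH:2]=[CH:8]1.[N:3]#[N:5]`, the bonds to be broken are C1-N3 and N5-C8, and no bond has to be made between atoms that start apart. The step drawn here, read from left to right, is a retro-Diels-Alder loss of dinitrogen from the bicyclic adduct of an azine and an alkene. Left side, one molecule: a bicycle with bridgeheads C1 and C8, joined by three two-atom bridges. One bridge is N3 and N5, double-bonded to each other. One is C4 and C2, also double-bonded to each other. The third is a saturated carbon pair, a methylene and a methine. C1 is bonded to N3, C4 and the methylene; C8 is bonded to N5, C2 and the methine. Each bridgehead carries one hydrogen. The methine carbon bears the amide nitrogen, which has a methyl and an acetyl group on it. Right side, two molecules. One is dinitrogen, N3 and N5 on their own, and N3-N5 rises to a triple bond. The other is a six-membered carbon ring made of C1, C4, C2, C8, the methine and the methylene. In that ring, C1-C4 rises to a double bond, C8-C2 rises to a double bond, and C2-C4 drops to a single bond. Both levels are run on one set of geometries, from B3LYP-D3(BJ)/def2-SVP; each reaction energy is taken between the separate, relaxed molecules of the two sides; electronic energies in the gas phase are used throughout. For this step the calculation gives a reaction energy of -40.9 kcal/mol at B3LYP/def2-SVP and of -36.0 kcal/mol at B3LYP-D3(BJ)/def2-SVP; that is a shift of +4.9 kcal/mol. Over 538 counted steps of this class, the shift has a median of +5.4 kcal/mol, eight of ten from +4.8 kcal/mol to +5.9 kcal/mol; this step, one of those counted, lies inside that span. For a further step in this class, add 5.4 kcal/mol to its reaction energy at B3LYP/def2-SVP to estimate the one at B3LYP-D3(BJ)/def2-SVP, with a margin of 0.6 kcal/mol, that span's farthest reach from its median; it is the shift's spread that the margin measures: how near either level comes to the true value is another matter. On this step: -40.9 kcal/mol plus 5.4 kcal/mol gives -35.5 kcal/mol, where B3LYP-D3(BJ)/def2-SVP gives -36.0 kcal/mol; the difference, 0.5 kcal/mol, is inside the margin.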